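`C[C:1]([CH3:7])=[CH:2]/[CH:3]=[N:8]/C1CC1>>C[C:1](=[CH2:7])/[CH:2]=[CH:3]\[NH:8]C1CC1`

`C[C:1]([CH3:7])=[CH:2]/[CH:3]=[N:8]/c1cc(F)cc(F)c1>>C[C:1](=[CH2:7])/[CH:2]=[CH:3]\[NH:8]c1cc(F)cc(F)c1`

One class holds both reactions shown: taken from left to right as drawn, either one is a [1,5] sigmatropic shift of hydrogen from a methyl group, cis to the imine carbon and facing the lone pair of nitrogen, to the nitrogen of a 1-azadiene, giving a dienamine.

The same named atoms carry the change in both reactions. On the left-hand side of each stands the azadiene: N8 is double-bonded to C3, C3 is joined by a single bond to C2, C2 is double-bonded to C1, and C1 bears two methyl groups, of which the one built on C7 holds H7. On the right-hand side of each stands the dienamine. There H7-N8 is a new bond, and H7-C7 is lost. C7-C1 rises to a double bond, and C2-C3 rises to a double bond. C1-C2 drops to a single bond, and C3-N8 drops to a single bond. The one group that is changed is the substituent on N8: a cyclopropyl ring in the cyclopropyl member, a 3,5-difluorophenyl ring in the 3,5-difluorophenyl member. On both sides of each reaction this group stands directly on N8, an atom whose bonds change, and is attached through a ring carbon. The two fluorine atoms of the 3,5-difluorophenyl member lie further off, on the ring.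

For both members the reaction energy is taken between the reactant and the product, each at its lowest located minimum, right-hand side less left-hand side; two reaction energies within 1.0 kcal/mol of each other are too close to call; otherwise the more negative one is named as the lower; in the solvent model no structure is relaxed again: reactants and products stand as optimised in the gas phase; neither the kind of energy nor the level changes: each number is an electronic reaction energy at B3LYP-D3(BJ)/def2-SVP.

The cyclopropyl member has a reaction energy of 6.0 kcal/mol in the gas phase, the 3,5-difluorophenyl member one of 1.2 kcal/mol: a difference of 4.8 kcal/mol, and the 3,5-difluorophenyl member lies lower.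

In a conductor-like polarizable continuum model of toluene the cyclopropyl member shows a reaction energy of 6.3 kcal/mol, the 3,5-difluorophenyl member one of 0.6 kcal/mol: a difference of 5.7 kcal/mol, and the 3,5-difluorophenyl member lies lower.

The difference, the 3,5-difluorophenyl member's reaction energy less the cyclopropyl member's, is itself a reaction energy: that of a formal exchange, the 3,5-difluorophenyl member's reaction run forwards and the cyclopropyl member's run backwards.

As the medium changes, the cyclopropyl member's reaction energy shifts by +0.3 kcal/mol, the 3,5-difluorophenyl member's by -0.6 kcal/mol: the difference goes from -4.8 kcal/mol to -5.7 kcal/mol, a change of 0.9 kcal/mol.

For 146 counted pairs from 120 reactions of the class, a reaction energy shifts by 0.4 kcal/mol in the median, a difference by 0.5 kcal/mol (sizes only); eight in ten differences change by 0.9 kcal/mol at most; a lower member is named in the gas phase in 95 pairs; in the conductor-like model of toluene that member stays lower in 87, gives way in none, and the call is too close in 8; the pairs counted for the class include this pair.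

If a further pair from the class is to be judged, estimate the difference in the conductor-like model of toluene by the one in the gas phase; eight times out of ten the two lie within 0.9 kcal/mol; in 87 of the 95 ranked pairs the lower member stays the same; for a single reaction energy the median shift, 0.4 kcal/mol, is not above the 0.5 kcal/mol by which a difference changes; what is measured is the change of medium, not the error of the continuum model.

In this pair the difference changes by 0.9 kcal/mol, within the rule's 0.9 kcal/mol; and the 3,5-difluorophenyl member keeps the lower reaction energy from the gas phase to the conductor-like model of toluene.

How often such an estimate holds was counted on some computed cases of the class; for further cases it may hold less often.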